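`C=C/[C:7](OC)=[CH:1]\[CH:3]=[CH:4]/[CH3:2]`

A: H2 has to leave C2 and end up on C7: H2-C2 breaks and the new bond H2-C7 forms. In the same step C2-C4 and C3-C1 each rise to a double bond, while C4-C3 and C1-C7 each drop to a single bond. Written out, the step is `C=C/[C:7](OC)=[CH:1]\[CH:3]=[CH:4]/[CH3:2]>>C=C[C@@H:7](OC)/[CH:1]=[CH:3]\[CH:4]=[CH2:2]`.

B: So one hydrogen travels from the methyl end of the chain to the carbon bearing the methoxy group. How high is the saddle point for that? Is there one number for "the barrier", or several? And from which point is it counted?

A: Let us fix a convention. Unless something else is named, an energy here is an electronic energy at ωB97M-V/def2-TZVP on geometries from B3LYP-D3(BJ)/def2-SVP in the gas phase, and a barrier is counted from the reactant at its lowest located minimum. For this hydrogen shift the calculation gives a barrier in electronic energy above the reactant at its lowest located minimum at ωB97M-V/def2-TZVP//B3LYP-D3(BJ)/def2-SVP in the gas phase that comes to 45.2 kcal/mol.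

B: That is the bare electronic energy. What comes with the zero-point term?

A: The next kind of energy brings a barrier in electronic energy with zero-point energy above the reactant at its lowest located minimum at ωB97M-V/def2-TZVP//B3LYP-D3(BJ)/def2-SVP in the gas phase that comes to 41.7 kcal/mol. Going from electronic energy to electronic energy with zero-point energy at B3LYP-D3(BJ)/def2-SVP in the gas phase lowers the barrier, counted from the reactant at its lowest located minimum, by 3.5 kcal/mol.

B: And what exactly is the enthalpy of activation?

A: It is the heat taken up per mole at constant pressure in passing from the reactant to the transition state. For this shift we have a barrier in enthalpy above the reactant at its lowest located minimum at ωB97M-V/def2-TZVP//B3LYP-D3(BJ)/def2-SVP in the gas phase that comes to 41.0 kcal/mol. Going from electronic energy to enthalpy at B3LYP-D3(BJ)/def2-SVP in the gas phase lowers the barrier, counted from the reactant at its lowest located minimum, by 4.2 kcal/mol.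

B: Free energy next?

A: Free energy yields a barrier in free energy (harmonic, 1 atm) above the reactant at its lowest located minimum at ωB97M-V/def2-TZVP//B3LYP-D3(BJ)/def2-SVP in the gas phase that comes to 42.8 kcal/mol. Going from electronic energy to free energy (harmonic, 1 atm) at B3LYP-D3(BJ)/def2-SVP in the gas phase lowers the barrier, counted from the reactant at its lowest located minimum, by 2.4 kcal/mol.

B: What about the low modes?

A: Their separate treatment yields a barrier in free energy (low modes after Grimme, 1 atm) above the reactant at its lowest located minimum at ωB97M-V/def2-TZVP//B3LYP-D3(BJ)/def2-SVP in the gas phase that comes to 42.6 kcal/mol.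

B: And the standard state?

A: With the standard state changed, the harmonic treatment gives a barrier in free energy (harmonic, 1 M) above the reactant at its lowest located minimum at ωB97M-V/def2-TZVP//B3LYP-D3(BJ)/def2-SVP in the gas phase that comes to 42.8 kcal/mol. The separate treatment of the low modes gives a barrier in free energy (low modes after Grimme, 1 M) above the reactant at its lowest located minimum at ωB97M-V/def2-TZVP//B3LYP-D3(BJ)/def2-SVP in the gas phase that comes to 42.6 kcal/mol.

B: Each of these counts from the reactant at its lowest located minimum. Is there another starting point?

A: The reactant end of the path offers one. From the minimum there the computed count is a barrier in electronic energy above the minimum at the reactant end of the path at ωB97M-V/def2-TZVP//B3LYP-D3(BJ)/def2-SVP in the gas phase that comes to 40.1 kcal/mol.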